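In `C[S@+:1]([CH2:5][C:3](c1ccco1)=[CH2:8])[CH2-:6]>>C[S:1][CH2:6][CH2:8][C:3](c1ccco1)=[CH2:5]` the bonds to be made and broken are C8-C6, which forms, and C5-S1, which breaks. What else has to change for that to happen? The drawing answers this part: C8-C3 drops to a single bond and C3-C5 rises to a double bond. On the left, S1 bears the positive charge and C6 the negative one. On the right, S1 holds the methyl group and C6, and no atom carries a charge. The furan ring stands on C3 on both sides.

As drawn, from left to right, this step is a [2,3]-sigmatropic rearrangement of an allylic sulfonium or ammonium ylide.

Where do the energies of this step come from? The saddle point and the minima on both sides were optimised at B3LYP-D3(BJ)/def2-SVP, and every other level here is a single point on those geometries. At the saddle point the reacting atoms S1, C5, C3, C8 and C6 form a ring of five atoms.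

A barrier for this step means little until its level is named, and three questions stay open. What does each other level do to the barrier, and in which direction? How high is the barrier at each level? What reaction energy goes with each? For the energies that come, the level is B3LYP-D3(BJ)/def2-SVP in the gas phase, the energies are given in electronic energy and a barrier is counted from the reactant at its lowest located minimum, unless something else is named.

Start with the level that changes the basis set alone. Set against B3LYP-D3(BJ)/def2-SVP, B3LYP-D3(BJ)/6-31G(d)//B3LYP-D3(BJ)/def2-SVP moves the barrier, counted from the reactant at its lowest located minimum, by 0.7 kcal/mol: the two values count as about the same; both barriers are in electronic energy in the gas phase. Two further levels change the functional and the basis set alike, and each has to be asked separately. Set against B3LYP-D3(BJ)/def2-SVP, M06-2X/6-311+G(d,p)//B3LYP-D3(BJ)/def2-SVP raises the barrier, counted from the reactant at its lowest located minimum, by 2.4 kcal/mol; both barriers are in electronic energy in the gas phase. The remaining question of this kind goes to one more level. Set against B3LYP-D3(BJ)/def2-SVP, ωB97X-D/6-311+G(d,p)//B3LYP-D3(BJ)/def2-SVP raises the barrier, counted from the reactant at its lowest located minimum, by 2.9 kcal/mol; both barriers are in electronic energy in the gas phase.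

With the shifts in hand, the barriers themselves can be set down, and one set of structures, the saddle point and the minima on both sides as optimised at B3LYP-D3(BJ)/def2-SVP, gives a barrier in electronic energy above the reactant at its lowest located minimum in the gas phase of 3.8 kcal/mol at B3LYP-D3(BJ)/def2-SVP, 4.5 kcal/mol at B3LYP-D3(BJ)/6-31G(d), 6.2 kcal/mol at M06-2X/6-311+G(d,p), 4.8 kcal/mol at PBE0-D3(BJ)/def2-SVP and 6.7 kcal/mol at ωB97X-D/6-311+G(d,p).

What remains to be known is how far apart the two ends of the step lie, and each level has its own value for that. Taken in the order of the barriers, the calculation has a -54.7 kcal/mol reaction energy in electronic energy between the reactant and the product, each at its lowest located minimum at B3LYP-D3(BJ)/def2-SVP in the gas phase and a -57.5 kcal/mol reaction energy in electronic energy between the reactant and the product, each at its lowest located minimum at B3LYP-D3(BJ)/6-31G(d)//B3LYP-D3(BJ)/def2-SVP in the gas phase. The next two entries are a -57.5 kcal/mol reaction energy in electronic energy between the reactant and the product, each at its lowest located minimum at M06-2X/6-311+G(d,p)//B3LYP-D3(BJ)/def2-SVP in the gas phase and a -55.9 kcal/mol reaction energy in electronic energy between the reactant and the product, each at its lowest located minimum at PBE0-D3(BJ)/def2-SVP//B3LYP-D3(BJ)/def2-SVP in the gas phase. The series closes with a -59.0 kcal/mol reaction energy in electronic energy between the reactant and the product, each at its lowest located minimum at ωB97X-D/6-311+G(d,p)//B3LYP-D3(BJ)/def2-SVP in the gas phase.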